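`c1ccc([C:3]([CH2:7][O:2][CH:4]=[CH2:5])=[CH2:6])nc1`

The ring in which the bonds change holds six atoms at the saddle point of this step, O2, C4, C5, C6, C3 and C7, and its shape there is a chair: `c1ccc([C:3]([CH2:7][O:2][CH:4]=[CH2:5])=[CH2:6])nc1>>c1ccc([C:3](=[CH2:7])[CH2:6][CH2:5][CH:4]=[O:2])nc1`. Note to self: read the left side atom by atom. In the reactant, `[CH2:5]=[CH:4][O:2][CH2:7][C:3](=[CH2:6])c1ccccn1`, O2 is an ether oxygen with two carbons on it: C4 of a vinyl group and the methylene carbon C7. C4 is double-bonded to C5, the terminal methylene of that vinyl group. C7 is joined to C3, and C3 bears the pyridine ring and a double bond to the terminal methylene C6. Written as an open chain, the six atoms run C5, C4, O2, C7, C3, C6, with a double bond at each end and O2-C7 as the middle bond.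

The two end carbons, C5 and C6, are the pair that meet. C5-C6 forms and O2-C7 breaks. The remaining four bonds of the chain change order: C4-O2 rises to a double bond, C7-C3 rises to a double bond, C5-C4 drops to a single bond and C3-C6 drops to a single bond. No atom enters or leaves, and the product, `[CH2:7]=[C:3]([CH2:6][CH2:5][CH:4]=[O:2])c1ccccn1`, is an isomer of the reactant. It has an aldehyde at C4 with O2 as its oxygen, a two-carbon link made of C5 and C6, and a methylene C7 double-bonded to C3. The pyridine ring stands on C3 on both sides. What changes at C3 is which methylene carries its double bond: C6 on the left, C7 on the right.

How high is the barrier to this shift of bonds?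

Energies are electronic, at B3LYP-D3(BJ)/def2-SVP; the barrier is counted from the minimum at the reactant end of the path; each number in a solvent rests on single points at the gas-phase geometries and is set against the gas phase; 0.5 kcal/mol or less counts as about the same. The calculation finds a barrier of 25.7 kcal/mol in the gas phase for this step. The conductor-like model lowers the barrier by 0.7 kcal/mol in acetonitrile and lowers it by 0.4 kcal/mol in toluene: the second counts as about the same as in the gas phase. SMD lowers the barrier by 1.0 kcal/mol in acetonitrile and lowers it by 0.9 kcal/mol in toluene. Which of the two continuum models is used, the conductor-like one or SMD, moves the barrier by no more than 0.5 kcal/mol for either solvent. By charge is meant the IAO charge. The labelled atoms are O2 and the carbons C3, C4, C5, C6 and C7 of the chain as drawn, and at them C5-C6 forms, O2-C7 breaks, C4-O2 and C7-C3 rise to double bonds, and C5-C4 and C3-C6 drop to single bonds. Signs aside, the labelled atoms bear 0.13 e more charge at the transition state than at the reactant end of the path. In every 100 steps computed alike whose labelled atoms bear over 0.10 e more charge, signs aside, at the transition state, acetonitrile in the conductor-like model lowers the barrier in 64, raises it in 16 and leaves it about the same in 20: this step belongs to the 64 with the lower barrier; in SMD acetonitrile lowers this step's barrier.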